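A: Begin with what the forecaster had. It saw the drawn structures, the list of bonds that change, the method and the medium. It saw no energy, no length and no bond order from the calculation.

B: And the structures themselves?

A: The reactant is `N[CH:6]1[CH2:3][C:7](=O)[NH:4]1`, a ring of four atoms: C6, N4, C7 and C3. C6 bears an amino group outside the ring, C7 bears the carbonyl oxygen, C3 is a methylene. The products are `[H]/N=C\N` and `C=C=O`.

B: So the ring is cut on two opposite sides.

A: Yes. C6-C3 breaks and N4-C7 breaks. In the drawing C3-C7 rises to a double bond, and C6-N4 rises to a double bond. With labels the whole step is `N[CH:6]1[NH:4][C:7](=O)[CH2:3]1>>[H]/[N:4]=[CH:6]\N.O=[C:7]=[CH2:3]`.

B: How did the forecaster think the two cuts would share the work?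

A: The forecaster reasoned that the amino group on C6 should support positive character there as C6-C3 stretches. It expected C3 to take on negative character next to the carbonyl group. The forecaster thought that the amide bond N4-C7 would hold on and would be stretched only somewhat at the saddle point. So it expected C6-C3 to be the long distance and N4-C7 the short one.

B: And the height of the barrier?

A: The forecaster argued that opening a small ring should help, but that two single bonds would be traded for two pi bonds in small products. It reasoned that the amino group should bring the barrier down from the value it assumed for the ring lacking that group.

B: Where did it put the saddle point along the way?

A: The forecaster pictured one bond far gone and the other hardly started, so it guessed a central transition state.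

B: Now the calculation. What are the distances in the ring to begin with?

A: The calculation gives C6-C3 measuring 1.57 Å at the reactant end of the path and N4-C7 measuring 1.37 Å. At the saddle point it gives 2.48 Å for C6-C3 and 1.54 Å for N4-C7 at the transition state.

B: Lengths are one thing. What do the bond orders say?

A: A word on definitions: the bond orders are of Wiberg's kind, in the IAO basis and the charges are IAO charges, at B3LYP-D3(BJ)/def2-SVP. By the calculation, the bond order of C6-C3 at the transition state, 0.28, is smaller than that of N4-C7, 0.79. Counted as progress, C6-C3 stands at 71% of its change in bond order at the transition state, while N4-C7 stands at 33% of its change in bond order.

B: What about the two bonds that stay?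

A: The calculation finds a bond order of 1.36 for C3-C7 and a bond order of 1.13 for C6-N4.

B: Do the charges move on C6 and C3?

A: For C6 the calculation gives a charge of 0.12 e on C6 at the reactant end of the path and a charge of 0.19 e on C6 at the transition state. For C3 it gives a charge of -0.34 e on C3 at the reactant end of the path and a charge of -0.46 e on C3 at the transition state.

B: Is there any stop on the way between the two cuts?

A: By the calculation, the path has a single stage, and along the path C6-C3 changes before N4-C7. The calculation also yields a synchronicity of 0.64 at the transition state.

B: Then the energies. By what convention?

A: Here barriers are counted from the minimum at the reactant end of the path; unless something else is named they are given in electronic energy, in the gas phase, at ωB97M-V/def2-TZVP//B3LYP-D3(BJ)/def2-SVP. The calculation gives a barrier of 48.0 kcal/mol in electronic energy above the minimum at the reactant end of the path at ωB97M-V/def2-TZVP//B3LYP-D3(BJ)/def2-SVP in the gas phase.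

B: Does the functional matter?

A: According to the calculations, the same saddle point gives a barrier in electronic energy above the minimum at the reactant end of the path in the gas phase of 44.5 kcal/mol at B3LYP-D3(BJ)/def2-SVP, 46.3 kcal/mol at M06-2X/def2-TZVP and 48.0 kcal/mol at ωB97M-V/def2-TZVP.

B: And the far end of the path?

A: The calculation gives a reaction energy of 23.1 kcal/mol in electronic energy between the minima at the two ends of the path at ωB97M-V/def2-TZVP//B3LYP-D3(BJ)/def2-SVP in the gas phase.

B: Take the guesses one at a time. The carbon-carbon distance?

A: On that distance, the blind forecast of 2.30 Å for C6-C3 at the transition state came out 0.18 Å too short.

B: The amide bond?

A: There the forecast of 1.70 Å for N4-C7 came out 0.16 Å too long.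

B: The place of the saddle point?

A: By the calculation, on average the two breaking bonds stand at 52% of their change in bond order. On that item, the blind forecast that the transition state would be central holds: the saddle point is central.

B: And the barrier?

A: On the height, the blind forecast of 38.0 kcal/mol for the barrier in electronic energy above the minimum at the reactant end of the path at ωB97M-V/def2-TZVP//B3LYP-D3(BJ)/def2-SVP in the gas phase came out 10.0 kcal/mol too low.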